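Which groups sit on the reacting atoms of `N#C[C:8]1=[C:4]([N+](=O)[O-])[C@@H:1]2O[C@H:9]1[CH:2]=[CH:6]2>>N#C[C:8]#[C:4][N+](=O)[O-].o1[cH:1][cH:6][cH:2][cH:9]1`? C8 carries a cyano group and C4 a nitro group, and a double bond joins these two carbons. C9 is bonded to C8 and C1 to C4; each of them has one hydrogen and a bond to the same oxygen atom.

The step drawn here, read from left to right, is a retro-Diels-Alder loss of an alkyne from a 7-oxanorbornadiene to a furan.

What is each molecule? The reactant is bicyclic: a six-membered carbon ring with two carbon-carbon double bonds, spanned by a single oxygen bridge. The product side holds two separate molecules. One is the alkyne, with the cyano group at one end of its triple bond and the nitro group at the other. The other is furan, a five-membered ring of one oxygen and four carbons.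

Which bonds are gone, and which are new? C1-C4 breaks and C9-C8 breaks; both are single bonds in the reactant. No new bond joins atoms that are unbonded in the reactant. C8-C4 rises to a triple bond. Within the furan ring as drawn, C1-C6 rises to a double bond, C2-C9 rises to a double bond, and C6-C2 drops to a single bond.

All energies are electronic energies in the gas phase; each reaction energy is taken between the separate, relaxed molecules of the two sides; the two levels differ in how the energy is computed, not in the structures: the geometries are those of B3LYP-D3(BJ)/def2-SVP.

For this step the calculation gives a reaction energy of 29.2 kcal/mol at B3LYP-D3(BJ)/def2-SVP and of 25.7 kcal/mol at B3LYP-D3(BJ)/def2-TZVP, a shift of -3.5 kcal/mol.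

Over 242 counted steps of this class, the shift has a median of -4.5 kcal/mol, eight of ten from -6.1 kcal/mol to -3.8 kcal/mol; among those counted, this step lies over that span.

With a further step of this class in hand, the class's rule gives that step's reaction energy at B3LYP-D3(BJ)/def2-TZVP as the one at B3LYP-D3(BJ)/def2-SVP less 4.5 kcal/mol, give or take 1.6 kcal/mol, as far as that span reaches from the median; what the margin covers is the shift's spread among the counted steps, not the error of either level.

Worked on this step, 29.2 kcal/mol less 4.5 kcal/mol makes 24.7 kcal/mol, where B3LYP-D3(BJ)/def2-TZVP gives 25.7 kcal/mol; the difference, 1.0 kcal/mol, is inside the margin; since the margin is the span's longer side, a step beyond the end nearer the median can still lie inside it. B3LYP-D3(BJ)/def2-TZVP puts this step's reaction energy too low: on the same geometries ωB97M-V/def2-TZVP gives +34.6 kcal/mol.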